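`C[n:7]1[n:3][n:2][c:8](-c2ccc(-c3ccccc3F)cc2)[n:6]1`

Which bonds have to be made and broken, and what becomes of C8-N2 and N7-N3? Here is the reaction, with labels on the reacting atoms: `C[n:7]1[n:3][n:2][c:8](-c2ccc(-c3ccccc3F)cc2)[n:6]1>>C[N-:7][N+:6]#[C:8]c1ccc(-c2ccccc2F)cc1.[N:3]#[N:2]`. The step drawn here, read from left to right, is a loss of dinitrogen from a 2-substituted tetrazole to a nitrile imine.

Start with the reactant. What is it? You have a five-membered ring of four nitrogens and one carbon, and going round it you meet N7, N3, N2, C8, N6 and then N7 again. What sits on those atoms? N7 bears a methyl group. C8 bears a benzene ring, and that ring carries, para to C8, a second benzene ring with a fluorine ortho to the link between the two rings. N3, N2 and N6 bear no substituent.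

Which bonds break? There are two, C8-N2 and N7-N3, and each of them is a ring bond. C8-N2 lies at the carbon with the aryl group, and N7-N3 lies at the nitrogen with the methyl group. Which bonds form between atoms that were apart in the reactant? None do. N2 and N3 leave as a molecule of their own, and N3-N2 is drawn there as a triple bond. And the other product? `C[N-:7][N+:6]#[C:8]c1ccc(-c2ccccc2F)cc1` is an open chain in which N7 carries a negative formal charge, N6 carries a positive one, and C8-N6 is drawn as a triple bond.

Barriers are told in electronic energy, at B3LYP-D3(BJ)/def2-SVP; barriers are heights above the reactant at its lowest located minimum; a solvent model enters by single points alone, on the geometries optimised in the gas phase. From the gas phase to a conductor-like polarizable continuum model of toluene this step's barrier goes from 44.0 kcal/mol to 45.8 kcal/mol: a change of +1.8 kcal/mol. Among the steps counted for the class, 274 in all, the barrier shifts by a median of +1.7 kcal/mol, in eight of ten steps by +0.6 kcal/mol to +2.0 kcal/mol; this step belongs to those counted and lies within that span. Where a further step of this class comes in, the barrier in the conductor-like model of toluene is estimated as the one in the gas phase plus 1.7 kcal/mol; the margin that goes with the estimate is 1.1 kcal/mol, the span's greatest distance from the median; that margin is on the change of medium alone; the margin of this class is larger than half of its median shift (1.1 kcal/mol against 1.7 kcal/mol): in eight of ten counted steps the barrier shifts the same way, by +0.6 kcal/mol at one end and +2.0 kcal/mol at the other. Carried out on this step, the rule gives 44.0 kcal/mol plus 1.7 kcal/mol, that is 45.7 kcal/mol; in the conductor-like model of toluene the calculation finds 45.8 kcal/mol, so that 0.1 kcal/mol lies between the two, inside the margin; without the 1.7 kcal/mol of the rule the gap is 1.8 kcal/mol.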